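`C[c:6]1[n:4][n:1][n:9](-c2cccc(-c3ccccn3)c2)[n:3]1`

Read from the structures as drawn, the reacting ring carries two groups, a methyl group on C6 and an aryl group on N9: `C[c:6]1[n:4][n:1][n:9](-c2cccc(-c3ccccn3)c2)[n:3]1>>C[C:6]#[N+:3][N-:9]c1cccc(-c2ccccn2)c1.[N:4]#[N:1]`. The step drawn here, read from left to right, is a loss of dinitrogen from a 2,5-disubstituted tetrazole to a nitrile imine.

The tetrazole is a five-membered ring of one carbon atom and four nitrogen atoms. Going round it from the methyl-bearing carbon, the sequence is C6, N4, N1, N9, N3, and back to C6. N1, N3 and N4 carry no substituent. N3 stands between the two substituted atoms, bonded to both C6 and N9. The aryl group is a phenyl ring joined to N9 through one of its carbons; meta to that carbon it bears a pyridine ring, attached through the pyridine carbon next to the ring nitrogen. Neither of these two six-membered rings takes part in the change: both are drawn alike on the two sides of the arrow, and none of their atoms bears a label. The methyl group is likewise drawn unchanged on C6.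

Two bonds break, C6-N4 and N9-N1. Each of them runs from a substituted atom to an unsubstituted nitrogen, so the methyl-bearing carbon and the aryl-bearing nitrogen each part from one ring neighbour. N1 and N4, bonded to each other in the ring, leave as dinitrogen, in which N1-N4 is drawn as a triple bond. The other three ring atoms stay in the organic product as an open chain, C6, N3, N9, with the methyl group at one end and the aryl group at the other. In that chain C6-N3 is drawn as a triple bond, N3 carries the formal positive charge and N9 the formal negative charge. No pair of atoms becomes newly bonded in this step: C6-N3 and N1-N4 both join atoms that are already neighbours in the ring. These drawings fix the two ends of the change and leave open what lies between them.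

At B3LYP-D3(BJ)/def2-SVP in the gas phase: electronic energies, counted from the minimum at the reactant end of the path; a bond's progress is the share made of its change in Wiberg bond order between the path's two ends. 39.0 kcal/mol up to the saddle point, +17.7 kcal/mol from end to end of the path. The saddle point in numbers: C6-N4 1.78 Å (bond order 0.54) and N9-N1 2.18 Å (bond order 0.31). On the mean the two breaking bonds have come 67% of their way at the saddle point; the 74 steps of its class computed alike show a median of 68%, eight of ten between 67% and 71%: this step lies at the lower edge of that span, within a point of its end. These steps split at their median reaction energy, +20.4 kcal/mol: the less uphill half has its saddle points at a median of 68%, the other half at 69%: within a point of each other: in this class the two halves do not part; this step is of the less uphill half. Its class beside two others computed alike, in the order of their median reaction energies; each gives that median and the median of how far the bonds have come at the saddle points: a 1,3-dipolar cycloaddition of a diazo compound to an alkyne, 233 steps: -44.0 kcal/mol, 27%; a propargyl Claisen-type [3,3]-sigmatropic rearrangement to an allene, 120 steps: -24.9 kcal/mol, 38%; this step's class, 74 steps: +20.4 kcal/mol, 68%. Eight of ten or more of the steps of this step's class keep within 3 points of its median; allow for as much on a next step of the class.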